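How does `O=C=CCl` combine with `O=CC(F)(F)F` to give the ring `O=C1O[C@H](C(F)(F)F)[C@H]1Cl`, and what happens along the way?

Let us begin with the bonds, using the atom labels in `O=[C:2]=[CH:3]Cl.FC(F)(F)[CH:7]=[O:4]>>O=[C:2]1[C@H:3](Cl)[C@@H:7](C(F)(F)F)[O:4]1`. Two new bonds have to be made: C3-C7 and C2-O4. Nothing is broken outright. C3-C2 drops to a single bond, and C7-O4 drops to a single bond.

Now read the atoms off the drawings. In `O=[C:2]=[CH:3]Cl`, C2 is the central carbon of a short chain, with one double bond to its own oxygen and another to C3. C3 carries the chlorine and one hydrogen. In `[O:4]=[CH:7]C(F)(F)F`, C7 carries one hydrogen and the trifluoromethyl group, and it has a double bond to O4.

Then look at the product. As drawn, it contains a four-membered ring. Going round that ring you meet C2, C3, C7 and O4, and O4 links back to C2. C2 still has a double bond to its own oxygen, the chlorine stays on C3, and the trifluoromethyl group stays on C7. C3 and C7 each end up with four different groups around them.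

That leaves three things open. Does the route pass through an intermediate, or does a single saddle point lead from the two partners to the ring? How high is the climb, and where on the path is its top? And at what place on the path does each new bond reach the midpoint of its change?

We need two conventions for the numbers to come. Bond orders are Wiberg bond orders in the IAO basis. What follows is electronic energy at B3LYP-D3(BJ)/def2-SVP in the gas phase wherever nothing else is named, with each barrier counted from the complex of the two partners.

For the route from the two partners to the ring, the path has a single stage. Let us walk along it from the reactant end. Start on the climb, with your eye on the distances C3-C7 and C2-O4 and on their bond orders. 24% into the stretch of the path in which the bonds change, the electronic energy at B3LYP-D3(BJ)/def2-SVP in the gas phase stands at 15.3 kcal/mol above the complex of the two partners; C3-C7 is 2.27 Å long (bond order 0.21), C2-O4 is 2.16 Å long (0.15).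

Next, go to the top of the climb. The top is a barrier of 17.0 kcal/mol in electronic energy above the complex of the two partners at B3LYP-D3(BJ)/def2-SVP in the gas phase. Beside that stands a barrier of 19.0 kcal/mol in electronic energy above the complex of the two partners at ωB97M-V/def2-TZVP//B3LYP-D3(BJ)/def2-SVP in the gas phase.

Where does that top lie on the path? The transition state comes at 33% of the stretch of the path in which the bonds change, and judged by how far the bond changes have come, the transition state is early.

Now take the two new bonds, each on its own. What place on the path marks the midpoint of each change? C3-C7 is half changed at 41% of the stretch of the path in which the bonds change, and C2-O4 is half changed at 46% of that stretch.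

Then go to the product end of the stretch and look at the ring atoms once more, with C3 joined to C7 and C2 joined to O4. 97% into the stretch of the path in which the bonds change, the electronic energy at B3LYP-D3(BJ)/def2-SVP in the gas phase stands at 24.3 kcal/mol below the complex of the two partners; C3-C7 is 1.58 Å long (bond order 0.93), C2-O4 is 1.40 Å long (0.95).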